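`Clc1ccc(-[c:13]2[cH:6]cc[c:1]([O:7][CH2:5][CH:4]=[CH2:12])[cH:10]2)cc1>>Clc1ccc([C:13]2=[CH:6]C=C[C:1](=[O:7])[C@@H:10]2[CH2:12][CH:4]=[CH2:5])cc1` and `C1CC1[c:11]1[cH:8][cH:13][cH:6][c:1]([O:7][CH2:5][CH:4]=[CH2:12])[cH:10]1>>C1CC1[C:11]1=[CH:8][CH:13]=[CH:6][C:1](=[O:7])[C@@H:10]1[CH2:12][CH:4]=[CH2:5]`.

The two reactions shown share their class: either one, taken from left to right as drawn, is a Claisen-type [3,3]-sigmatropic rearrangement of an allyl vinyl or allyl aryl ether, sulfide or amine.

The 4-chlorophenyl member and the cyclopropyl member differ in one group: a 4-chlorophenyl group on ring atom C13 in the former, a cyclopropyl group on ring atom C11 in the latter. On the left-hand side of each reaction stands an allyl aryl ether: a benzene ring with O7 on C1, and O7 joined through C5 and C4 to the terminal alkene carbon C12. On the right-hand side of each stands a six-membered ring ketone whose allyl group is attached to C10 through C12. In both reactions, C10-C12 is the new bond and O7-C5 is lost. C1-O7 rises to a double bond. C5-C4 rises to a double bond. C4-C12 drops to a single bond. C10-C1 drops to a single bond. In the 4-chlorophenyl member, C13-C10 drops to a single bond and C6-C13 rises to a double bond. In the cyclopropyl member, C11-C10 drops to a single bond, C13-C8 drops to a single bond, C8-C11 rises to a double bond and C6-C13 rises to a double bond. On the left-hand side, the group stands on a ring carbon whose own ring bonds change, next to C10 and two ring bonds from C1. On the right-hand side, that carbon belongs to a ring double bond and is still next to C10, which bears the allyl group.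

The level B3LYP-D3(BJ)/def2-SVP and electronic energy are common to the four reaction energies; a reaction energy is, for both members, the difference between the reactant and the product, each at its lowest located minimum, left-hand side subtracted from right-hand side; lower means further towards the negative; at 1.0 kcal/mol or less apart, two reaction energies are too close to call; reactants and products keep their gas-phase structures, and the solvent model is applied to these in a single-point calculation.

The 4-chlorophenyl member has a reaction energy of 9.5 kcal/mol in the gas phase, the cyclopropyl member one of 10.4 kcal/mol, 0.9 kcal/mol from each other: no lower member is named.

The reaction energies in a conductor-like polarizable continuum model of acetonitrile are 7.3 kcal/mol (the 4-chlorophenyl member) and 8.5 kcal/mol (the cyclopropyl member): the 4-chlorophenyl member is lower in reaction energy by 1.2 kcal/mol.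

The difference, the cyclopropyl member's reaction energy less the 4-chlorophenyl member's, is what a formal exchange would cost or give: the cyclopropyl member's reaction forwards together with the 4-chlorophenyl member's backwards.

From the gas phase to the conductor-like model of acetonitrile, -2.2 kcal/mol is the shift of the 4-chlorophenyl member's reaction energy and -1.9 kcal/mol that of the cyclopropyl member's; the difference was +0.9 kcal/mol and becomes +1.2 kcal/mol: a change of 0.3 kcal/mol.

For this class the count runs over 1,477 pairs, which draw on 1,515 reactions: the median sizes are 1.1 kcal/mol for the shift of a reaction energy and 0.5 kcal/mol for the change of a difference; in eight pairs out of ten the change stays at 1.1 kcal/mol or less; of 1,083 pairs with a lower member in the gas phase, that member is still the lower in the conductor-like model of acetonitrile in 952, the other one in none, and the call is too close in 131; this pair was itself counted.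

On a further pair from this class, no correction is applied: the difference in the gas phase is taken over in the conductor-like model of acetonitrile, and eight times out of ten that misses by 1.1 kcal/mol or less; the ranking is kept in 952 of 1,083 ranked pairs; one reaction energy alone shifts by 1.1 kcal/mol in the median, at least double the 0.5 kcal/mol of a difference; what is measured is the change of medium, not the error of the continuum model.

This pair: a change of 0.3 kcal/mol in the difference, within the 1.1 kcal/mol that covers eight pairs in ten; in the gas phase no lower member can be named, while in the conductor-like model of acetonitrile the 4-chlorophenyl member lies lower.

How often such an estimate holds was counted on some computed cases of the class; for further cases it may hold less often.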